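Start with what sits on the reacting atoms. In the nitrone `COc1cccc(/[CH:1]=[N+:3](/C)[O-:7])c1`, C1 carries one hydrogen and a phenyl ring with a methoxy group in the meta position. N3 carries a methyl group and the formal plus charge, and O7 carries the formal minus charge. In the alkyne `[CH:6]#[C:5]CF`, C6 is the bare terminal carbon with its hydrogen, and C5 bears the fluoromethyl group.

The step as drawn is `COc1cccc(/[CH:1]=[N+:3](/C)[O-:7])c1.FC[C:5]#[CH:6]>>COc1cccc([C@@H:1]2[N:3](C)[O:7][CH:6]=[C:5]2CF)c1`. Two new bonds form, C1-C5 and O7-C6, and a ring of five atoms closes. C1-N3 drops to a single bond, and C5-C6 drops to a double bond. The step drawn here, read from left to right, is a 1,3-dipolar cycloaddition of a nitrone to an alkyne.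

The forecaster reasoned that the straight alkyne would have to bend on the way to the saddle point. It reasoned that the fluoromethyl group would do little to activate the alkyne. The forecaster thought that the aryl conjugation would have to be given up in the transition state. The forecaster judged that the fluoromethyl group on C5 would pay a penalty against the aryl group on C1. The forecaster expected the step to release energy, since two pi bonds would be traded for two single bonds. It thought that the lost aryl conjugation would temper that gain.

For the energies, what follows is electronic energy at ωB97M-V/def2-TZVP on geometries from B3LYP-D3(BJ)/def2-SVP in the gas phase, with each barrier counted from the separated molecules, wherever nothing else is named. On that count the saddle point stands at a barrier that comes to 11.8 kcal/mol above the separated molecules, in electronic energy at ωB97M-V/def2-TZVP//B3LYP-D3(BJ)/def2-SVP in the gas phase. As to the climb, the blind forecast of 18.0 kcal/mol for the barrier in electronic energy above the separated molecules at ωB97M-V/def2-TZVP//B3LYP-D3(BJ)/def2-SVP in the gas phase turned out 6.2 kcal/mol too high.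

The count can also start once the two partners have met. The same saddle point then stands at a barrier that comes to 19.1 kcal/mol above the complex of the two partners, in electronic energy at ωB97M-V/def2-TZVP//B3LYP-D3(BJ)/def2-SVP in the gas phase. Counted from the complex of the two partners the barrier in electronic energy at B3LYP-D3(BJ)/def2-SVP in the gas phase is 9.7 kcal/mol higher than counted from the separated molecules. The depth of the complex is no sharp number here: in a double-zeta basis close partners borrow each other's basis functions, and that lowers both the complex and the transition state by a few kcal/mol against the separated molecules.

Next comes the choice of method.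

With the geometries left alone, the barrier in electronic energy above the separated molecules in the gas phase, always with the saddle point and the minima on both sides as optimised at B3LYP-D3(BJ)/def2-SVP, comes to 6.9 kcal/mol at B3LYP-D3(BJ)/def2-SVP, 6.1 kcal/mol at B3LYP-D3(BJ)/6-31G(d), 11.1 kcal/mol at M06-2X/6-311+G(d,p), 5.6 kcal/mol at PBE0-D3(BJ)/def2-SVP and 11.8 kcal/mol at ωB97M-V/def2-TZVP. Staying with the same functional, in electronic energy in the gas phase, the change from B3LYP-D3(BJ)/def2-SVP to B3LYP-D3(BJ)/6-31G(d)//B3LYP-D3(BJ)/def2-SVP moves the barrier, counted from the separated molecules, by 0.8 kcal/mol: the two values count as about the same. Swapping both functional and basis set, in electronic energy in the gas phase, the change from B3LYP-D3(BJ)/def2-SVP to M06-2X/6-311+G(d,p)//B3LYP-D3(BJ)/def2-SVP raises the barrier, counted from the separated molecules, by 4.2 kcal/mol. Swapping the functional alone, in electronic energy in the gas phase, the change from B3LYP-D3(BJ)/def2-SVP to PBE0-D3(BJ)/def2-SVP//B3LYP-D3(BJ)/def2-SVP lowers the barrier, counted from the separated molecules, by 1.3 kcal/mol.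

Last comes where the step leads, which is the closed ring. The path has a reaction energy that comes to -42.1 kcal/mol between the minima at the two ends of the path, in electronic energy at ωB97M-V/def2-TZVP//B3LYP-D3(BJ)/def2-SVP in the gas phase. The geometry method gives a reaction energy that comes to -38.2 kcal/mol between the minima at the two ends of the path, in electronic energy at B3LYP-D3(BJ)/def2-SVP in the gas phase. The two sides show a reaction energy that comes to -49.2 kcal/mol between the separate, relaxed molecules of the two sides, in electronic energy at ωB97M-V/def2-TZVP//B3LYP-D3(BJ)/def2-SVP in the gas phase. The blind forecast of -41.0 kcal/mol for the reaction energy in electronic energy between the separate, relaxed molecules of the two sides at ωB97M-V/def2-TZVP//B3LYP-D3(BJ)/def2-SVP in the gas phase turned out 8.2 kcal/mol too high.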